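Start with what the drawn structures show. The diene `C/[CH:9]=[CH:3]/[CH:6]=[CH:4]/OC(C)=O` carries an acetoxy group on C4 and a methyl group on C9, the two outer carbons of the chain C4, C6, C3, C9. The alkene `[CH2:5]=[CH:7]C(N)=O` has a primary amide group on C7, while C5 is a plain methylene end. With the labels in place the step is `CC(=O)O/[CH:4]=[CH:6]/[CH:3]=[CH:9]/C.NC(=O)[CH:7]=[CH2:5]>>CC(=O)O[C@@H:4]1[CH:6]=[CH:3][C@H:9](C)[C@H:7](C(N)=O)[CH2:5]1`.

In the product, C9 is joined to C7 and C4 to C5. Two bonds form: C9-C7 is a new bond, and C4-C5 is a new bond as well. C9-C3 drops to a single bond, C6-C4 drops to a single bond, and C7-C5 drops to a single bond. C3-C6 rises to a double bond. The product `CC(=O)O[C@@H]1C=C[C@H](C)[C@H](C(N)=O)C1` is a cyclohexene in which the methyl-bearing carbon and the amide-bearing carbon are neighbours, and the acetoxy-bearing carbon lies next to the methylene carbon.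

At the saddle point the reacting atoms form a ring of six atoms, with the diene s-cis and the approach endo. The saddle point and the minima on both sides were optimised at B3LYP-D3(BJ)/def2-SVP, and every other level named below is a single point on those structures.

Two questions are open for someone who wants to quote a number for this cycloaddition. How high is the barrier at the level of the geometries? What do the other levels give for the same saddle point?

A word on conventions: what follows is electronic energy at B3LYP-D3(BJ)/def2-SVP in the gas phase wherever nothing else is named, with each barrier counted from the separated molecules. For this step the calculation finds a 9.2 kcal/mol barrier in electronic energy above the separated molecules at B3LYP-D3(BJ)/def2-SVP in the gas phase. Keeping to the same family of levels, the next value is a 9.6 kcal/mol barrier in electronic energy above the separated molecules at B3LYP-D3(BJ)/6-31G(d)//B3LYP-D3(BJ)/def2-SVP in the gas phase. Then comes an 11.5 kcal/mol barrier in electronic energy above the separated molecules at M06-2X/6-31G(d)//B3LYP-D3(BJ)/def2-SVP in the gas phase. The fourth entry is a 13.0 kcal/mol barrier in electronic energy above the separated molecules at ωB97X-D/def2-SVP//B3LYP-D3(BJ)/def2-SVP in the gas phase. The fifth is a 15.7 kcal/mol barrier in electronic energy above the separated molecules at ωB97X-D/6-311+G(d,p)//B3LYP-D3(BJ)/def2-SVP in the gas phase.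

Now the reaction energies, for the two ends of that list. The computed value at the geometry's own level is a reaction energy of -43.2 kcal/mol in electronic energy between the separate, relaxed molecules of the two sides at B3LYP-D3(BJ)/def2-SVP in the gas phase. The other end has a reaction energy of -45.3 kcal/mol in electronic energy between the separate, relaxed molecules of the two sides at ωB97X-D/6-311+G(d,p)//B3LYP-D3(BJ)/def2-SVP in the gas phase.

How do the barriers stand against the geometry's own level? In the same order, going from B3LYP-D3(BJ)/def2-SVP to B3LYP-D3(BJ)/6-31G(d)//B3LYP-D3(BJ)/def2-SVP, in electronic energy in the gas phase, moves the barrier, counted from the separated molecules, by 0.4 kcal/mol, which counts as about the same. Going from B3LYP-D3(BJ)/def2-SVP to M06-2X/6-31G(d)//B3LYP-D3(BJ)/def2-SVP, in electronic energy in the gas phase, raises the barrier, counted from the separated molecules, by 2.3 kcal/mol. Going from B3LYP-D3(BJ)/def2-SVP to ωB97X-D/def2-SVP//B3LYP-D3(BJ)/def2-SVP, in electronic energy in the gas phase, raises the barrier, counted from the separated molecules, by 3.9 kcal/mol. Going from B3LYP-D3(BJ)/def2-SVP to ωB97X-D/6-311+G(d,p)//B3LYP-D3(BJ)/def2-SVP, in electronic energy in the gas phase, raises the barrier, counted from the separated molecules, by 6.5 kcal/mol.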